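Look at what sits on and next to the reacting atoms in the drawing: `C/[N+:3]([CH2-:4])=[CH:1]\C#N.CO[C:6](C)=[CH2:8]>>CO[C@@:6]1(C)[CH2:4][N:3](C)[C@H:1](C#N)[CH2:8]1`.

As drawn, from left to right, this step is a 1,3-dipolar cycloaddition of an azomethine ylide to an alkene.

Start with the ylide, `[CH2-:4]/[N+:3](C)=[CH:1]/C#N`. Its three reacting atoms run in a chain: C4, N3, C1. N3 stands in the middle, carries the positive charge and a methyl group of its own, and is double-bonded to C1. C1 holds one hydrogen and the cyano group. C4 is a plain methylene end with two hydrogens and the negative charge, and N3 is its only neighbour among the heavy atoms.

The alkene, `[CH2:8]=[C:6](C)OC`, has two very different ends. C6 carries a methoxy group and a methyl group, and it has no hydrogen. C8 is a methylene end with two hydrogens and no group at all.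

As drawn, the pairing joins the end of the ylide that holds the cyano group to the plain end of the alkene, and the plain end of the ylide to the alkene carbon with two groups. Two bonds form in the same step: C1-C8 and C4-C6. C8-C6 and C1-N3 each drop to a single bond.

What is new in the product is a five-membered ring of four carbons and N3, with no formal charge left on it. N3 is now a ring amine that keeps its methyl group. C1 and C6 are now stereocentres: C1 bears the cyano group and one hydrogen, C6 the methoxy and methyl groups. The transition state has the endo shape. Endo and exo go by the alkene's methyl group here, and not by its ether group.

Gas phase, electronic energies, barriers from the separated molecules; the geometries come from B3LYP-D3(BJ)/def2-SVP.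

This step's barrier is 11.2 kcal/mol at M06-2X/def2-TZVP and 10.7 kcal/mol at ωB97M-V/def2-TZVP: it moves by -0.5 kcal/mol.

Its class, 61 steps computed alike, has a median of -0.3 kcal/mol for that change, with eight of ten from -0.7 kcal/mol to 0.0 kcal/mol: this step lies inside that span.

A small median move, -0.3 kcal/mol: on a next step of this class computed alike allow for 0.4 kcal/mol around the barrier at M06-2X/def2-TZVP with the median added: so near the sum came to the barrier at ωB97M-V/def2-TZVP in eight of ten or more of these steps.

This step's own sum, 10.9 kcal/mol, misses its barrier at ωB97M-V/def2-TZVP by 0.2 kcal/mol: within the allowance.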